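Notes to self on this cycloaddition, starting from the drawn structures. The diene `F/[CH:3]=[CH:9]/[CH:2]=[CH2:5]` carries a fluorine on C3, one of its two termini; the other terminus, C5, is a plain methylene end. The inner carbons C9 and C2 bear only hydrogens. The alkene partner `CC(=O)/[CH:1]=[CH:4]/Cl` has an acetyl group on C1 and a chlorine on C4, on opposite sides of the double bond. The product is `CC(=O)[C@H:1]1[CH2:5][CH:2]=[CH:9][C@H:3](F)[C@@H:4]1Cl`, a cyclohexene as drawn.

Reading off what has to happen: C5-C1 forms and C3-C4 forms, so two new bonds close the ring. C5-C2 drops to a single bond, C9-C3 drops to a single bond, C1-C4 drops to a single bond, and C2-C9 rises to a double bond. The fluorine-bearing carbon ends up next to the chlorine-bearing carbon, and the methylene end joins the carbon with the acetyl group. At the saddle point the reacting atoms form a ring of six atoms, the diene is s-cis, and the approach is exo. The geometries, the saddle point's and those of the minima on both sides, were optimised at B3LYP-D3(BJ)/def2-SVP; every other level is a single point on them.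

Open questions for later: how high is the barrier at the geometry's own level, and what does each of the other levels make of the same step? What about the reaction energy?

Convention before any number: energies are given in electronic energy at B3LYP-D3(BJ)/def2-SVP in the gas phase, unless something else is named, and a barrier is counted from the separated molecules.

Barriers: on the geometries optimised at B3LYP-D3(BJ)/def2-SVP, the saddle point's and those of the minima on both sides, the barrier in electronic energy above the separated molecules in the gas phase comes to 11.3 kcal/mol at B3LYP-D3(BJ)/def2-SVP, 21.4 kcal/mol at B3LYP/6-31G(d), 12.9 kcal/mol at M06-2X/6-31G(d) and 16.5 kcal/mol at M06-2X/def2-TZVP.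

Reaction energies next. The geometry's own level yields a -45.3 kcal/mol reaction energy in electronic energy between the separate, relaxed molecules of the two sides at B3LYP-D3(BJ)/def2-SVP in the gas phase. Next in line stands a -36.3 kcal/mol reaction energy in electronic energy between the separate, relaxed molecules of the two sides at B3LYP/6-31G(d)//B3LYP-D3(BJ)/def2-SVP in the gas phase. Then comes a -51.2 kcal/mol reaction energy in electronic energy between the separate, relaxed molecules of the two sides at M06-2X/6-31G(d)//B3LYP-D3(BJ)/def2-SVP in the gas phase. The fourth value is a -45.2 kcal/mol reaction energy in electronic energy between the separate, relaxed molecules of the two sides at M06-2X/def2-TZVP//B3LYP-D3(BJ)/def2-SVP in the gas phase.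

Now the shifts in the barrier against the geometry's own level, in the same order of levels. Going from B3LYP-D3(BJ)/def2-SVP to B3LYP/6-31G(d)//B3LYP-D3(BJ)/def2-SVP, in electronic energy in the gas phase, raises the barrier, counted from the separated molecules, by 10.1 kcal/mol. Going from B3LYP-D3(BJ)/def2-SVP to M06-2X/6-31G(d)//B3LYP-D3(BJ)/def2-SVP, in electronic energy in the gas phase, raises the barrier, counted from the separated molecules, by 1.6 kcal/mol. Going from B3LYP-D3(BJ)/def2-SVP to M06-2X/def2-TZVP//B3LYP-D3(BJ)/def2-SVP, in electronic energy in the gas phase, raises the barrier, counted from the separated molecules, by 5.3 kcal/mol.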